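Question: which bonds are made and lost between the named atoms of the step below, and what correction does its reaction energy carry? Answer: in the alkyne `[CH:9]#[C:3]Cc1ccccc1OC` the reacting carbons are the two ends of a terminal triple bond. C9 carries one hydrogen, and C3 carries a methylene group that links it to a benzene ring with a methoxy group on the neighbouring ring carbon. The partner is the sulfenic acid `C[S:4][OH:5]`, with a methyl group on S4 and the hydroxyl group O5-H5 attached to the same sulfur. The step as drawn is `COc1ccccc1C[C:3]#[CH:9].C[S:4][OH:5]>>COc1ccccc1C[C:3](=[CH2:9])[S@@:4](C)=[O:5]`. The step drawn here, read from left to right, is a syn addition of a sulfenic acid to an alkyne over five centres, giving the vinyl sulfoxide. Two separate molecules stand on the left, and one stands on the right, the vinyl sulfoxide `[CH2:9]=[C:3](Cc1ccccc1OC)[S@@:4](C)=[O:5]`. Two bonds are new on the product side. C3-S4 forms and joins the sulfur to the alkyne carbon bearing the methylene group. C9-H5 forms and places the acid's hydrogen on the terminal carbon, which becomes a methylene end with two hydrogens. O5-H5 breaks. C9-C3 is drawn triple on the left and double on the right. The sulfur-oxygen bond is drawn single in the acid and double in the product. S4 now bears C3, and the product is drawn with a defined configuration at this sulfur.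

Everything here is at B3LYP-D3(BJ)/def2-SVP in the gas phase, the geometries and harmonic frequencies too; in this class two molecules become one; a reaction energy here is the product side's energy less the reactant side's, taken between the separate, relaxed molecules of the two sides; 298.15 K, every species an ideal gas at 1 atm. In electronic energy the reaction energy is -28.9 kcal/mol, in free energy -12.7 kcal/mol: this step's correction comes to +16.2 kcal/mol. +14.0 kcal/mol is the entropy term by itself: two freely moving molecules have become one, which trades translation and rotation for vibration; zero-point energy and thermal enthalpy make up the other +2.2 kcal/mol of the correction. Class aside, over 22,021 computed steps in which two molecules become one, none larger than 28 non-hydrogen atoms, the middle one of the corrections is +18.1 kcal/mol; four in five stay between +16.1 kcal/mol and +19.7 kcal/mol; where no class is known, add 18.1 kcal/mol to the electronic reaction energy and keep a margin of 2.0 kcal/mol. The margin is too narrow for some kinds of joining, though, whose correction is only about 15 kcal/mol. In this class by itself 289 steps are counted: a median correction of +15.2 kcal/mol, with four in five from +14.0 kcal/mol to +16.5 kcal/mol; this step's own correction lies inside that range. The finer rule puts the reaction energy in free energy of a further step of the class at its electronic reaction energy plus 15.2 kcal/mol, margin 1.3 kcal/mol, as far as that range reaches from the median; neither margin says how accurate a reaction energy is at this level: each measures the spread of the correction. This step by the coarser rule: -10.8 kcal/mol, against -12.7 kcal/mol from the calculation, a gap of 1.9 kcal/mol, inside that rule's margin of 2.0 kcal/mol. The class's rule yields -28.9 kcal/mol plus 15.2 kcal/mol, that is -13.7 kcal/mol, and leaves 1.0 kcal/mol to the computed -12.7 kcal/mol: inside the class's margin of 1.3 kcal/mol; of the two the class's rule lands nearer.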